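Notes to self on the fragmentation of `[H]/N=C(CC(C)=O)\C(N)=N/[H]`. What the forecaster could see: the drawn structures, the list of bonds that change, the method and the medium. What it could not see: any energy, any length, any bond order from the calculation.

The structures first. The labelled reaction is `[H]/N=[C:5](\[C:9](N)=N/[H])[CH2:7][C:3](C)=O>>N=[C:5]=[CH2:7].[H]/N=[C:9](/N)[C:3](C)=O`. In the reactant C5 is the imine carbon; it carries the amidine carbon C9 on one side and the methylene C7 on the other. C7 is joined to the acetyl carbon C3. On going to products C9-C3 forms, while C7-C3 breaks and C9-C5 breaks. What is left of the C5 and C7 part leaves as `[CH2:7]=[C:5]=N`, and C9 ends up bonded to the acetyl carbon in `[H]/N=[C:9](/N)[C:3](C)=O`. The reacting atoms C9, C5, C7 and C3 make up a ring of four atoms at the saddle point.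

Now the forecaster's line of thought. The forecaster reasoned that a four-membered cyclic array gives poor orbital overlap, so the barrier should be high. It thought that the two nitrogens on C9 would make this carbon a usable nucleophile toward C3 (a mistaken premise, as an amidine is electrophilic at carbon and nucleophilic at nitrogen), and that the carbonyl oxygen could take up electron density as C9 approaches. The forecaster judged that this relief would be partial, since a carbon group would have to migrate while two carbon-carbon bonds are cut. For the geometry it expected both bonds at C9 to be stretched, with the forming one expected to be somewhat the longer of the two. The forecaster argued that the migrating carbon would be uncommitted to the carbonyl carbon at the saddle point. It expected the transition state to sit in the middle of the path.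

On to the calculation, geometry first. The optimised saddle point has C9-C3 measuring 1.85 Å at the transition state, against C9-C3 measuring 1.53 Å at the product end of the path. For this contact, the blind forecast of 2.05 Å for C9-C3 at the transition state was 0.20 Å too long. The bond that C9 gives up starts with C9-C5 measuring 1.51 Å at the reactant end of the path, and the saddle point shows C9-C5 measuring 2.18 Å at the transition state. The forecast of 2.00 Å for C9-C5 was 0.18 Å too short. The third bond of the ring is worth noting as well: C9-C5 at the transition state, 2.18 Å, is longer than C7-C3, 1.62 Å.

How far have the bonds come? A word on definitions: the bond orders are of Wiberg's kind, in the IAO basis and the charges are IAO charges, at B3LYP-D3(BJ)/def2-SVP. Bond by bond, C9-C3 has covered 58% of the way to its product bond order at the transition state, and C9-C5 has covered 77% of the way to its product bond order. In the ring's remaining bond, C7-C3 has covered 18% of the way to its product bond order. As for the sequence, along the path C9-C5 changes before C7-C3, and along the path the bonds change in one stage. Over the set, the three forming and breaking bonds have made 51% of their change in bond order on average at the transition state. Position on the path: the blind forecast that the transition state would be central holds: this is a central transition state.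

Last, the energy. Convention for these notes: barriers are counted from the minimum at the reactant end of the path; unless something else is named they are given in electronic energy, in the gas phase, at M06-2X/def2-TZVP//B3LYP-D3(BJ)/def2-SVP. The products end of the path comes with a reaction energy in electronic energy between the minima at the two ends of the path at M06-2X/def2-TZVP//B3LYP-D3(BJ)/def2-SVP in the gas phase that comes to 24.7 kcal/mol. The climb to the saddle point comes out as a barrier of 80.8 kcal/mol in electronic energy above the minimum at the reactant end of the path at M06-2X/def2-TZVP//B3LYP-D3(BJ)/def2-SVP in the gas phase. Against that number, the blind forecast of 54.0 kcal/mol for the barrier in electronic energy above the minimum at the reactant end of the path at M06-2X/def2-TZVP//B3LYP-D3(BJ)/def2-SVP in the gas phase was 26.8 kcal/mol too low.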